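The forecaster saw the two drawn structures, the bonds that change, the level of theory and the medium; it saw no energy, no length and no bond order. What the drawings show is this: partner A is `C=C[C:8](=[O:9])[CH:3]=[CH2:2]`, which bears C2, C3, C8 and O9, and partner B is `[CH:6]1=[CH:1]OCC1`, which bears C1 and C6. In the whole reaction, `C=C[C:8]([CH:3]=[CH2:2])=[O:9].C1C[CH:6]=[CH:1]O1>>C=C[C:8]1=[CH:3][CH2:2][C@H:6]2CCO[C@H:1]2[O:9]1`, two bonds form. C2-C6 forms between two carbon atoms, and O9-C1 forms between the carbonyl oxygen and the carbon next to the ring oxygen of the five-membered ring. The product `C=C[C:8]1=[CH:3][CH2:2][C@H:6]2CCO[C@H:1]2[O:9]1` is a new six-membered ring fused to that five-membered ring. One vinyl group of the ketone takes no part and remains as a substituent on C8.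

From these structures the forecaster reasoned that the ring oxygen of the five-membered ring would push electron density onto C6. It reasoned likewise that the carbonyl oxygen would draw density away from C2. The forecaster concluded that the attack of C6 on C2 should be the main event, so that the carbon-carbon bond should be considerably advanced at the saddle point. The oxygen-carbon bond was expected to trail and to be weakly engaged there. The forecaster thought that the four-atom unit of the ketone would still be largely flat and conjugated at that point, and it reasoned that the saddle point should therefore lie on the early side of the path. For the barrier the forecaster argued that the ketone has only one carbonyl group to activate it and that the barrier should be moderate. It assumed that attractive contact between the two molecules would reduce the value somewhat.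

Geometry is taken up at the outset. In the optimised saddle point, which is exo, the reacting atoms form a ring of six atoms with C2-C6 measuring 2.06 Å at the transition state. The forecast of 2.05 Å for C2-C6 came out 0.01 Å too short, which counts as a hit. The other contact appears as O9-C1 measuring 2.32 Å. On this distance, the forecast of 2.60 Å for O9-C1 came out 0.28 Å too long.

How far the bonding has come is a separate question, and it needs a definition: by bond order is meant the Wiberg bond order in the IAO basis, by charge the IAO charge, at B3LYP-D3(BJ)/def2-SVP. On that scale C2-C6 stands at 46% of its change in bond order at the transition state, while O9-C1 stands at 20% of its change in bond order. For the pair, the two forming bonds have made 33% of their change in bond order on average. Regarding the place of the saddle point on the path, the blind forecast that the transition state would be early holds: this is an early transition state.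

The energy remains, and its convention is stated once: energies are given in electronic energy at ωB97M-V/def2-TZVP//B3LYP-D3(BJ)/def2-SVP in the gas phase, unless something else is named, and a barrier is counted from the separated molecules. The geometry level by itself yields a barrier in electronic energy above the separated molecules at B3LYP-D3(BJ)/def2-SVP in the gas phase that comes to 10.3 kcal/mol. The decomposition at that level states that the 14.6 kcal/mol of electronic energy to distort partner A, the 7.7 kcal/mol of electronic energy to distort partner B and the electronic interaction energy of -12.0 kcal/mol between them add up to the barrier of 10.3 kcal/mol in electronic energy above the separated molecules at B3LYP-D3(BJ)/def2-SVP in the gas phase. The single-point refinement gives a barrier in electronic energy above the separated molecules at ωB97M-V/def2-TZVP//B3LYP-D3(BJ)/def2-SVP in the gas phase that comes to 17.6 kcal/mol. The blind forecast of 22.0 kcal/mol for the barrier in electronic energy above the separated molecules at ωB97M-V/def2-TZVP//B3LYP-D3(BJ)/def2-SVP in the gas phase came out 4.4 kcal/mol too high.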